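How high is the barrier of this step, and how close did a forecast made from the structures alone come to the calculation?

Let us begin with what the forecaster had in front of it: the structures, the bonds that change, the level and the medium. It had no number of the calculation. You can look at the same drawing: `[nH]1c(=O)[nH]c(c2n(C)[c:5]([O-:2])nc12)=O.c1c(F)ccc(c1)[CH2:1][Br:6]>>c1c([CH2:1][O:2][c:5]2n(c3c(n2)[nH]c(=O)[nH]c3=O)C)ccc(c1)F.[Br-:6]`. The change drawn is a substitution of halide by an aryloxide.

Read the drawing before anything else. In the reactants, O2 is bonded to C5 of the fused ring system and carries the formal negative charge. C1 is the methylene carbon of the fluorobenzyl bromide and bears Br6. In the products, O2-C1 is a new bond, C1-Br6 is lost, and Br6 stands alone as bromide.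

Now the forecaster's reasoning. The forecaster pictured a backside attack of O2 at C1, with Br6 leaving on the opposite side. It reasoned that the charge of the anion was spread over the ring system, which should make it only a moderately good nucleophile. The forecaster argued that the benzylic carbon should help, since the aryl ring would conjugate with a p orbital developing at C1. That help should also loosen the transition state, so the forecaster expected a long O2-C1 and a stretched C1-Br6 there. It thought that part of the attraction between the two partners would have to be given up as well. It guessed one figure for the barrier and one for each of the two lengths.

Now we can turn to the numbers. The neural network potential OrbMol v2 provided both energies and geometries. For everything below, gas-phase electronic energy is meant, measured from the complex of the two partners, if nothing else is said.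

For this step the calculation arrives at a barrier that comes to 17.4 kcal/mol. The blind forecast of 15.0 kcal/mol for the barrier lies 2.4 kcal/mol under the calculated value. The path was followed from one starting conformer.

Next comes the transition state itself, and here a word on the measures: GFN2-xTB supplied the Wiberg bond orders and the charges. The saddle point has O2-C1 with a bond order of 0.35 at the saddle and C1-Br6 with a bond order of 0.41. Turning to the two partners, the substrate has given up charge at the saddle point, and the fluorobenzyl bromide has taken up charge at the saddle point.

Finally, the lengths, one bond at a time. The product has O2-C1 of length 1.44 Å at the path's product end, and the optimised saddle point shows O2-C1 at 1.95 Å at the saddle point. The guess of 2.00 Å for O2-C1 is 0.05 Å longer than the calculated value. For the other bond, the reactants show C1-Br6 at 1.98 Å in the path's first minimum, and the saddle point shows a C1-Br6 distance of 2.58 Å at the saddle. The guess of 2.38 Å for C1-Br6 is 0.20 Å shorter than the calculated value. The potential was trained to match ωB97M-V/def2-TZVPD.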